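`c1ccc([C:9]2=[CH:6]C[CH:7]=[CH:5]2)cc1.[CH2:2]=[O:4]`

The forecaster thought at once of a cycloaddition in which a ring diene takes up a carbonyl group across its two ends. As drawn, the hydrocarbon is a five-membered ring with two double bonds and a phenyl group on C9, an inner carbon of the diene. C6 and C7 are the outer carbons. The other molecule is a carbonyl compound made of C2 and O4 and its hydrogens. C6-C2 forms and C7-O4 forms, and a bridged bicyclic ether results, `[CH:5]1=[C:9](c2ccccc2)[C@H:6]2[CH2:2][O:4][C@@H:7]1C2`.

The forecaster reasoned that the ring keeps the diene in the shape it needs, so that no price would be paid for turning it into place. It thought that the carbonyl group is strongly polarised, so that the two new bonds should not advance evenly. The diene end next to the phenyl-bearing carbon was expected to go for the carbonyl carbon, and the carbon-carbon bond should then be the more advanced one at the saddle point. The forecaster judged the carbon-carbon distance from what it thought usual for such additions. The carbon-oxygen contact was expected to be the longer of the two at that point.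

For the barrier the forecaster assumed a moderate electronic cost. It reasoned that the free energy should also carry the penalty of tying two free molecules into one rigid arrangement. The forecaster argued that two sigma bonds are bought with two pi bonds, so that the saddle point should lie about midway along the path.

Now to what comes out of the calculation, with names settled beforehand: partner A is `[CH:7]1=[CH:5][C:9](c2ccccc2)=[CH:6]C1`, which bears C5, C6, C7 and C9, and partner B is `[CH2:2]=[O:4]`, which bears C2 and O4.

The geometry comes before the energies. The optimised saddle point has a C6-C2 distance of 1.92 Å at the transition state, and at the far end the same pair of atoms shows a C6-C2 distance of 1.56 Å at the product end of the path. On this carbon-carbon contact, the blind forecast of 2.05 Å for C6-C2 at the transition state is 0.13 Å longer than the calculated value and counts as a hit. The other new contact is found with a C7-O4 distance of 2.18 Å, against a C7-O4 distance of 1.46 Å at the product end of the path. The blind forecast of 2.35 Å for C7-O4 at the transition state is 0.17 Å longer than the calculated value.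

Distances tell only part of how much bonding there is, and a word on definitions is needed: by bond order is meant the Wiberg bond order in the IAO basis, by charge the IAO charge, at B3LYP-D3(BJ)/def2-SVP. Counted that way, the bond order of C7-O4 at the transition state, 0.28, is smaller than that of C6-C2, 0.54. As shares of the whole change, C6-C2 stands at 54% of its change in bond order at the transition state, and C7-O4 stands at 30% of its change in bond order. The carbonyl bond itself is caught with a bond order of 1.44 for C2-O4. For the pair of new bonds, the two forming bonds have made 42% of their change in bond order on average. Where the saddle point lies along the path is the next question: the blind forecast that the transition state would be central holds: the saddle point is central.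

That leaves the height of the climb. The convention is this: unless something else is named, an energy here is a free energy (harmonic, 1 atm) at ωB97M-V/def2-TZVP on geometries from B3LYP-D3(BJ)/def2-SVP in the gas phase, and a barrier is counted from the separated molecules. It helps a bench chemist to see what the climb is made of, and here the 19.6 kcal/mol of electronic energy to distort partner A, the 13.2 kcal/mol of electronic energy to distort partner B and the electronic interaction energy of -21.8 kcal/mol between them add up to the barrier of 11.0 kcal/mol in electronic energy above the separated molecules at B3LYP-D3(BJ)/def2-SVP in the gas phase. The choice of functional matters as well: two of the other methods tried return a barrier of 24.5 kcal/mol in free energy (harmonic, 1 atm) above the separated molecules at PBE0-D3(BJ)/def2-TZVP//B3LYP-D3(BJ)/def2-SVP in the gas phase and a barrier of 31.0 kcal/mol in free energy (harmonic, 1 atm) above the separated molecules at ωB97X-D/def2-TZVP//B3LYP-D3(BJ)/def2-SVP in the gas phase. The reference method yields a barrier of 29.7 kcal/mol in free energy (harmonic, 1 atm) above the separated molecules at ωB97M-V/def2-TZVP//B3LYP-D3(BJ)/def2-SVP in the gas phase. Set against that figure, the blind forecast of 29.0 kcal/mol for the barrier in free energy (harmonic, 1 atm) above the separated molecules at ωB97M-V/def2-TZVP//B3LYP-D3(BJ)/def2-SVP in the gas phase lies 0.7 kcal/mol under the calculated value and counts as a hit.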